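Which groups sit on the reacting atoms in `C=[CH:1][C@H:7](O)[C:8](=[O:5])[N:3](C)C>>O[CH:7]=[C:8]=[O:5].C=[CH:1][N:3](C)C`? The reactant `C=[CH:1][C@H:7](O)[C:8](=[O:5])[N:3](C)C` has one stereocentre, C7, which bears a hydroxy group and a hydrogen and joins a vinyl group at C1 to a dimethylamide group at C8. C1 is the inner carbon of the vinyl group and carries a hydrogen and a methylene end. C8 is the amide carbon, doubly bonded to O5 and singly bonded to N3, and N3 carries two methyl groups.

What kind of step is this? In this step a carbon-nitrogen bond forms, a carbon-carbon bond breaks, a carbon-nitrogen bond breaks and a carbon-carbon single bond becomes a double bond; the steps of its class, steps that start from one molecule, taken from two public data sets and computed anew, all share this pattern of bonds between the same elements. For the class it counts which bonds change and which of them share an atom, nothing else in the molecule; no member has more than 10 non-hydrogen atoms.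

Which bonds change between which atoms? The C7-C1 bond breaks and the N3-C8 bond breaks. The N3-C1 bond forms. The C7-C8 bond rises to a double bond.

Which atoms make up the ring at the saddle point? C1, C7, C8 and N3 form a four-membered ring there, and O5 lies outside it.

What does the one reactant molecule give? It gives two molecules. One is the ketene `[O:5]=[C:8]=[CH:7]O`, in which C8 now bears two double bonds, one to C7 and one to O5, and C7 bears the hydroxy group and a hydrogen. The other is the enamine `C=[CH:1][N:3](C)C`, in which C1 now bears N3 in place of C7.

In this class one molecule passes through the saddle point; level, geometries and harmonic frequencies: B3LYP-D3(BJ)/def2-SVP; an ideal gas, 298.15 K, 1 atm; barriers count from the minimum at the reactant end of the path. A Gibbs free energy of activation adds to the electronic barrier the changes in zero-point energy, thermal enthalpy and, times minus the temperature, entropy. -1.1 kcal/mol: that is the correction of this step, whose barrier is 88.5 kcal/mol in electronic energy and 87.4 kcal/mol in free energy. Four in five of 387 counted steps of the class show a correction from -3.4 kcal/mol to -0.8 kcal/mol, median -1.9 kcal/mol; this step's correction lies inside that range. To estimate a further step of this class, take 1.9 kcal/mol off its electronic barrier and expect to be within 1.5 kcal/mol, as for at least four in five counted steps. What the median correction gives here, 86.6 kcal/mol, misses the computed 87.4 kcal/mol by 0.8 kcal/mol: inside the margin.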